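Let us put the bonds that change on the board, straight from the drawing: `C=[C:3]([CH:7]=O)/[C:6](C)=[CH:9]\O>>C=[C:3]=[C:6](C)[CH:9](O)[CH:7]=O`. We have a dienal that carries an enol end, with a formyl group on the inner carbon of a terminal alkene. C9-C7 forms and C3-C7 breaks, so the formyl group walks from one carbon to another, and the reacting atoms close a ring of four at the transition state. An allene with a hydroxy aldehyde arm is what we draw on the right.

Reactant end of the path, transition state, product end: in that order, the Wiberg orders (IAO basis, at B3LYP-D3(BJ)/def2-SVP) of the bonds that change: C9-C7 0.01, 0.39, 0.93; C3-C7 1.02, 0.40, 0.02; C6-C3 1.04, 1.24, 1.86; C6-C9 1.73, 1.22, 0.95.

The formyl carbon C7 sits in both of the bonds that form or break, and at the transition state C3-C7, which breaks, has gone through 62% of its change in bond order, the most among the bonds that form or break, and C9-C7, which forms, through 41%, the least. The synchronicity at the transition state is 0.79: it is counted only over the bonds that form or break (C9-C7 and C3-C7), not over those that only change their order, and 1 would mean that all of them have gone through the same share of their change in bond order. In the mode that belongs to the single imaginary frequency of 709i cm-1 at the transition state, C3-C7 has the largest share of the stretching of the two forming and breaking bonds: 54%.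

The IAO charges on the labelled atoms, at B3LYP-D3(BJ)/def2-SVP, in e, again at the reactant end of the path, the transition state and the product end: C7 0.25, 0.22, 0.26; C3 -0.03, -0.13, -0.01; C6 -0.09, 0.03, -0.03; C9 0.08, 0.03, 0.06.

C6 is the carbon that bears the methyl group, placed between the old home of the formyl group and the enol carbon, and among the labelled atoms C6 has become more positive by 0.12 e on the way to the transition state, more than any other. We see that same C6 at the junction of two bonds that only change their order, one to the allene centre and one to the carbon with the hydroxy group. The Wiberg orders of an atom's own changing bonds, summed at the reactant end of the path, then at the transition state, then at the product end: C6 (C6-C3 and C6-C9): 2.77, 2.46, 2.81, with its lowest value at the transition state.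

For this walk of the formyl group across the four-atom ring, our calculation gives a barrier of 71.9 kcal/mol in electronic energy above the minimum at the reactant end of the path at ωB97M-V/def2-TZVP//B3LYP-D3(BJ)/def2-SVP in the gas phase.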